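`CO[B:9](OC)[CH2:4][C:3]#[CH:5].FC(F)C[CH:8]=[O:6]`

The question is which bonds change when a boron compound meets an aldehyde, how they change along the path, and how high the barrier is.

Boron B9 carries two methoxy groups and the methylene carbon C4. C4 is joined to C3, and C3 is triply bonded to the terminal carbon C5. The aldehyde carbon C8 carries O6 and a difluoroethyl group. The reaction as drawn is `CO[B:9](OC)[CH2:4][C:3]#[CH:5].FC(F)C[CH:8]=[O:6]>>CO[B:9](OC)[O:6][C@@H:8](CC(F)F)[CH:5]=[C:3]=[CH2:4]`. Two bonds form, C5-C8 and B9-O6, and C4-B9 breaks. O6-C8 drops to a single bond, C3-C5 drops from a triple to a double bond, and C3-C4 rises to a double bond. As drawn, from left to right, this step is a propargylboration of an aldehyde, in which the far end of the triple bond takes the carbonyl carbon over a ring of six.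

The forecaster thought that the two methoxy groups would moderate the acidity of boron. It reasoned that the two fluorines should make C8 a somewhat better electrophile, and that C5 would be a weak nucleophile. The forecaster judged that these effects would balance to a barrier typical of boron-mediated carbonyl additions. The forecaster assumed that the boron-oxygen contact would already be partly established in the complex. The forecaster pictured C5-C8 building up in the transition state. The forecaster argued that C4-B9 would be the last bond to go, so C5-C8 should change earlier than C4-B9. The transition state should sit midway between complex and product, with partial bonding to both new partners. The whole motion should run as a single continuous stage.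

Now the path itself. As a convention for what comes, unless something else is named, an energy here is an electronic energy at B3LYP-D3(BJ)/def2-SVP in the gas phase, and a barrier is counted from the complex of the two partners. Bond orders are Wiberg bond orders in the IAO basis.

Watch C5-C8, B9-O6 and C4-B9 in the calculation: at 1% of the stretch of the path in which the bonds change the electronic energy at B3LYP-D3(BJ)/def2-SVP in the gas phase is 6.2 kcal/mol above the complex of the two partners, with C5-C8 at 2.93 Å (bond order 0.02), B9-O6 at 2.27 Å (0.14), C4-B9 at 1.62 Å (0.89).

Where does the transition state lie? The transition state lies at 52% of the stretch of the path in which the bonds change. The blind forecast that the transition state would be central does not hold: judged by how far the bond changes have come at the transition state, 38% on average (under 40% early, over 60% late), the transition state is early; the per cent of the stretch says where it lies on the way, which is another measure.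

How high is the barrier? The calculation gives a barrier of 17.1 kcal/mol in electronic energy above the complex of the two partners at ωB97M-V/def2-TZVP//B3LYP-D3(BJ)/def2-SVP in the gas phase. The path's own figure is a barrier of 14.0 kcal/mol in electronic energy above the complex of the two partners at B3LYP-D3(BJ)/def2-SVP in the gas phase. The blind forecast of 17.0 kcal/mol for the barrier in electronic energy above the complex of the two partners at B3LYP-D3(BJ)/def2-SVP in the gas phase was 3.0 kcal/mol too high.

Do the bonds change together or one after the other? Along the path C4-B9 lags behind B9-O6. On the sequence, the blind forecast that C5-C8 would change before C4-B9 along the path has the numbers leaning its way: the bond orders below put C5-C8 ahead, though the lead is not large enough on every measure for a firm call. As for the shape of the path, the forecast that the path would run in one stage holds: the path has a single stage.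

Then look at C5-C8 and C4-B9 again: at 75% of the stretch of the path in which the bonds change the electronic energy at B3LYP-D3(BJ)/def2-SVP in the gas phase is 2.0 kcal/mol above the complex of the two partners, with C5-C8 at 1.81 Å (bond order 0.72), B9-O6 at 1.45 Å (0.91), C4-B9 at 1.99 Å (0.34). At 75% of that stretch the path is not yet at its end: the energy there lies 38.3 kcal/mol above the minimum at the product end of the path. The step has a reaction energy in electronic energy between the minima at the two ends of the path at B3LYP-D3(BJ)/def2-SVP in the gas phase that comes to -36.3 kcal/mol.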